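Student: Can you walk me through what this four-membered ring does along its path?

Gladly. We begin at the reactant end of the path, where every bond stands as drawn, in `C[C@:7]1(C=O)[CH2:3][CH:2]=[N:9]1`. Read the labels off this structure with me. C7 carries a methyl group and a carbonyl group, and it is bonded to C3 and to N9. C3 is a methylene group bonded to C2, and C2 is joined to N9 by a double bond. The atoms C7, C3, C2 and N9 therefore make up a four-membered ring.

Now put both sides next to each other: `C[C@:7]1(C=O)[CH2:3][CH:2]=[N:9]1>>C/[C:7](C=O)=[N:9]/[CH:2]=[CH2:3]`.

As drawn, from left to right, this step is a four-electron ring opening of a 1-azetine.

Compare the two sides atom by atom. On the right, the chain runs from C3 through C2 and N9 to C7, and C7 still carries its methyl group and its carbonyl group. C3 and C7 have parted, so C3-C7 breaks. C2-N9 drops to a single bond. C3-C2 rises to a double bond, and N9-C7 rises to a double bond.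

Two conventions will help us read the path. Throughout, energies are given in electronic energy at B3LYP-D3(BJ)/def2-SVP in the gas phase and a barrier is counted from the minimum at the reactant end of the path, unless something else is named. Also, bond orders are Wiberg bond orders in the IAO basis.

Keep your eye on the bond that breaks. Take C3-C7: 2% into the stretch of the path in which the bonds change, the electronic energy at B3LYP-D3(BJ)/def2-SVP in the gas phase stands at 5.9 kcal/mol above the minimum at the reactant end of the path; C3-C7 is 1.66 Å long (bond order 0.89).

Where does the transition state lie? The transition state comes at 42% of the stretch of the path in which the bonds change.

How high is that point? The calculation gives a barrier of 21.7 kcal/mol in electronic energy above the minimum at the reactant end of the path at B3LYP-D3(BJ)/def2-SVP in the gas phase. Right beside it stands a barrier of 25.8 kcal/mol in electronic energy above the minimum at the reactant end of the path at ωB97M-V/def2-TZVP//B3LYP-D3(BJ)/def2-SVP in the gas phase.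

How far has the breaking bond come at the transition state? At the transition state the breaking bond stands at 49% of its change in bond order; under 40% counts as early and over 60% as late, so it is central; the per cent of the stretch measures something else, the place on the way.

You may also like to know the shape of that structure. The transition state is s-trans: the non-reacting carbonyl group on C7 has its oxygen on the side of its bond to C7 away from the forming double bond N9-C7. Along the path the bonds change in one stage.

Now return to C3-C7: 75% into the stretch of the path in which the bonds change, the electronic energy at B3LYP-D3(BJ)/def2-SVP in the gas phase stands at 11.7 kcal/mol above the minimum at the reactant end of the path; C3-C7 is 2.42 Å long (bond order 0.18).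

Note that the point at 75% of that stretch is not the path's end: its energy stands 20.2 kcal/mol above the minimum at the product end of the path. The step as a whole has a reaction energy that comes to -8.5 kcal/mol in electronic energy between the minima at the two ends of the path at B3LYP-D3(BJ)/def2-SVP in the gas phase.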